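`COC(=O)[N-:6]/[N+:9](C)=[N:2]/C.CO[CH:5]=[CH2:8]`

Note to self, reading the drawing first. N6 carries the ester group and the formal negative charge. N9, in the middle of the three nitrogens, carries a methyl group and the formal positive charge, and N2 at the other end carries a methyl group too. On the alkene, C5 bears the methoxy group and C8 is a plain methylene end. The whole step as drawn: `COC(=O)[N-:6]/[N+:9](C)=[N:2]/C.CO[CH:5]=[CH2:8]>>COC(=O)[N:6]1[N:9](C)[N:2](C)[C@@H:5](OC)[CH2:8]1`. As drawn, from left to right, this step is a 1,3-dipolar cycloaddition of an azimine to an alkene. Two bonds form, N2-C5 and N6-C8. In the same step C5-C8 drops to a single bond, and N2-N9 drops to a single bond. The product is a five-membered ring holding three nitrogens in a row and two carbons.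

The forecaster reasoned that the alkene and the anionic dipole were both electron-rich, so the frontier orbital match should be only moderate. The forecaster inferred its barrier from an activated dipole meeting a mildly mismatched alkene. The forecaster expected the reaction energy to be clearly exothermic. It reasoned that two strong sigma bonds between nitrogen and carbon would replace one carbon-carbon pi bond and one weak nitrogen-nitrogen pi bond, and that the charge separation of the dipole would be neutralised. The forecaster thought that lone-pair repulsion among three adjacent nitrogens would temper this gain. The loss of delocalisation of the anion into the ester group should temper it too.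

Now the height of the climb. One convention for what comes: unless the sentence names something else, read every energy as electronic energy at ωB97M-V/def2-TZVP on geometries from B3LYP-D3(BJ)/def2-SVP in the gas phase and every barrier as measured from the separated molecules. The calculation finds a barrier of 17.2 kcal/mol in electronic energy above the separated molecules at ωB97M-V/def2-TZVP//B3LYP-D3(BJ)/def2-SVP in the gas phase for this saddle point. The blind forecast of 17.0 kcal/mol for the barrier in electronic energy above the separated molecules at ωB97M-V/def2-TZVP//B3LYP-D3(BJ)/def2-SVP in the gas phase lies 0.2 kcal/mol under the calculated value and counts as a hit.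

Other levels next: on the geometries optimised at B3LYP-D3(BJ)/def2-SVP, the saddle point's and those of the minima on both sides, the barrier in electronic energy above the separated molecules in the gas phase comes to 9.2 kcal/mol at B3LYP-D3(BJ)/def2-SVP, 15.8 kcal/mol at B3LYP-D3(BJ)/def2-TZVP, 8.1 kcal/mol at PBE0-D3(BJ)/def2-SVP, 15.6 kcal/mol at ωB97X-D/6-311+G(d,p) and 17.2 kcal/mol at ωB97M-V/def2-TZVP. Taking the geometry's own level as the reference, from B3LYP-D3(BJ)/def2-SVP to B3LYP-D3(BJ)/def2-TZVP//B3LYP-D3(BJ)/def2-SVP the barrier, counted from the separated molecules, rises by 6.6 kcal/mol; both barriers are in electronic energy in the gas phase. A second comparison runs the same way: from B3LYP-D3(BJ)/def2-SVP to PBE0-D3(BJ)/def2-SVP//B3LYP-D3(BJ)/def2-SVP the barrier, counted from the separated molecules, falls by 1.1 kcal/mol; both barriers are in electronic energy in the gas phase. Third of the three, from B3LYP-D3(BJ)/def2-SVP to ωB97X-D/6-311+G(d,p)//B3LYP-D3(BJ)/def2-SVP the barrier, counted from the separated molecules, rises by 6.4 kcal/mol; both barriers are in electronic energy in the gas phase.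

Then where the step leads. The path ends with a -36.5 kcal/mol reaction energy in electronic energy between the minima at the two ends of the path at ωB97M-V/def2-TZVP//B3LYP-D3(BJ)/def2-SVP in the gas phase. The same two minima show a -32.4 kcal/mol reaction energy in electronic energy between the minima at the two ends of the path at B3LYP-D3(BJ)/def2-SVP in the gas phase. The step closes on a -49.5 kcal/mol reaction energy in electronic energy between the separate, relaxed molecules of the two sides at ωB97M-V/def2-TZVP//B3LYP-D3(BJ)/def2-SVP in the gas phase. The blind forecast of -36.0 kcal/mol for the reaction energy in electronic energy between the separate, relaxed molecules of the two sides at ωB97M-V/def2-TZVP//B3LYP-D3(BJ)/def2-SVP in the gas phase lies 13.5 kcal/mol over the calculated value.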